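Two bonds have to be made or broken in `CC[C:6](CC)=[CH:3][CH2:7][N:9]=[N+:1]=[N-:4]>>CC[C:6](CC)([CH:3]=[CH2:7])[N:4]=[N+:1]=[N-:9]`: N4-C6 forms and N9-C7 breaks. As drawn, from left to right, this step is a [3,3]-sigmatropic shift of an allylic azide (Winstein rearrangement). The reactant `CC[C:6](=[CH:3][CH2:7][N:9]=[N+:1]=[N-:4])CC` is an allylic azide: N9 is bonded to the methylene carbon C7, C7 to C3, which bears one hydrogen, and C3 by a double bond to C6. Two ethyl groups sit on C6, which carries no hydrogen. Within the azide unit, N1 is the central nitrogen with the formal positive charge, and the terminal N4 carries the formal negative charge. Between the two ends of the allyl unit, C7-C3 rises to a double bond and C3-C6 drops to a single bond. In the product `[CH2:7]=[CH:3][C:6](CC)(CC)[N:4]=[N+:1]=[N-:9]`, C6 bears N4 and a vinyl group whose methylene end is C7, and N9 is the terminal nitrogen with the formal negative charge. Every structure stays as optimised in the gas phase; a solvent model changes the energy alone; a barrier is counted from the reactant at its lowest located minimum; barriers are told in electronic energy, at B3LYP-D3(BJ)/def2-SVP. The barrier of this step is 23.0 kcal/mol in the gas phase, 21.1 kcal/mol in a conductor-like polarizable continuum model of acetonitrile; the shift with the change of medium is -1.9 kcal/mol. Looking at all 140 counted steps of this class, this change of medium moves the barrier by -1.7 kcal/mol in the median; -2.6 kcal/mol to -0.7 kcal/mol covers eight of ten steps; this step belongs to those counted and lies within that span. Turning to a further step of this class, the barrier in the conductor-like model of acetonitrile is estimated as the one in the gas phase less 1.7 kcal/mol; the margin that goes with the estimate is 1.0 kcal/mol (so far does the span reach from its median); the margin speaks of the shift alone and leaves open whether the continuum model is right; more than half of the median shift is margin here (1.0 kcal/mol of 1.7 kcal/mol): the direction carries to a further step, the size much less so. On the present step 23.0 kcal/mol less 1.7 kcal/mol comes out at 21.3 kcal/mol, beside 21.1 kcal/mol computed in the conductor-like model of acetonitrile, and that leaves 0.2 kcal/mol, inside the margin; with nothing taken off the gap would be 1.9 kcal/mol.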